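A: Look at the left side of `Clc1ccc(-c2cc[n:1][c:9]([N:6]=[N+:2]=[N-:8])c2)cc1>>Clc1ccc(-c2cc[n:1]3[n:8][n:2][n:6][c:9]3c2)cc1`. On C9 of the pyridine ring sits the azide group, bound through N6, with N2 as its middle atom and N8 as its end. Right beside C9 stands the ring nitrogen N1, and a chlorophenyl group sits on the pyridine ring, with one ring carbon between it and C9.

B: And the right side?

A: The end of the azide chain is now bonded to the ring nitrogen: N1-N8 is the new bond. The product carries a five-membered ring fused to the pyridine ring. Both sides hold the same atoms, and nothing leaves the molecule.

B: Does C9 keep its partners?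

A: Yes, C9 stays bonded to N1 and N6 on both sides. The step drawn here, read from left to right, is an azide-tetrazole ring closure.

B: Where do the geometries come from?

A: The saddle point and the minima on both sides were optimised at B3LYP-D3(BJ)/def2-SVP, and every other level is a single point on those geometries. The level is B3LYP-D3(BJ)/def2-SVP in the gas phase and the energies are given in electronic energy, unless something else is named; a barrier is counted from the reactant at its lowest located minimum.

B: Two open questions, then. What does going to each of the other levels do to the barrier of this step, and how high is the barrier at each of them?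

A: Take the shifts one at a time. Set against B3LYP-D3(BJ)/def2-SVP, B3LYP/6-31G(d)//B3LYP-D3(BJ)/def2-SVP lowers the barrier, counted from the reactant at its lowest located minimum, by 2.1 kcal/mol, both in electronic energy in the gas phase.

B: The second level?

A: Here, set against B3LYP-D3(BJ)/def2-SVP, B3LYP-D3(BJ)/6-31G(d)//B3LYP-D3(BJ)/def2-SVP lowers the barrier, counted from the reactant at its lowest located minimum, by 2.7 kcal/mol, both in electronic energy in the gas phase.

B: And the third?

A: For this one, set against B3LYP-D3(BJ)/def2-SVP, PBE0-D3(BJ)/def2-SVP//B3LYP-D3(BJ)/def2-SVP moves the barrier, counted from the reactant at its lowest located minimum, by 0.2 kcal/mol, which counts as about the same, both in electronic energy in the gas phase.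

B: The fourth?

A: With the next basis set, set against B3LYP-D3(BJ)/def2-SVP, PBE0-D3(BJ)/def2-TZVP//B3LYP-D3(BJ)/def2-SVP moves the barrier, counted from the reactant at its lowest located minimum, by 0.6 kcal/mol, which counts as about the same, both in electronic energy in the gas phase.

B: That leaves one level.

A: Last of the five, set against B3LYP-D3(BJ)/def2-SVP, ωB97X-D/6-311+G(d,p)//B3LYP-D3(BJ)/def2-SVP moves the barrier, counted from the reactant at its lowest located minimum, by 0.4 kcal/mol, which counts as about the same, both in electronic energy in the gas phase.

B: Now the barriers themselves, in the same order.

A: In the calculation, with the saddle point and the minima on both sides kept as optimised at B3LYP-D3(BJ)/def2-SVP, the barrier in electronic energy above the reactant at its lowest located minimum in the gas phase comes to 20.6 kcal/mol at B3LYP-D3(BJ)/def2-SVP, 18.6 kcal/mol at B3LYP/6-31G(d), 17.9 kcal/mol at B3LYP-D3(BJ)/6-31G(d), 20.9 kcal/mol at PBE0-D3(BJ)/def2-SVP, 20.1 kcal/mol at PBE0-D3(BJ)/def2-TZVP and 21.1 kcal/mol at ωB97X-D/6-311+G(d,p).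

B: What separates the two sides of the step once each molecule has relaxed?

A: The calculation has a reaction energy of 1.5 kcal/mol in electronic energy between the separate, relaxed molecules of the two sides at B3LYP-D3(BJ)/def2-SVP in the gas phase. Next comes a reaction energy of -1.0 kcal/mol in electronic energy between the separate, relaxed molecules of the two sides at B3LYP/6-31G(d)//B3LYP-D3(BJ)/def2-SVP in the gas phase. Then comes a reaction energy of -1.8 kcal/mol in electronic energy between the separate, relaxed molecules of the two sides at B3LYP-D3(BJ)/6-31G(d)//B3LYP-D3(BJ)/def2-SVP in the gas phase. After it stands a reaction energy of -2.8 kcal/mol in electronic energy between the separate, relaxed molecules of the two sides at PBE0-D3(BJ)/def2-SVP//B3LYP-D3(BJ)/def2-SVP in the gas phase. Further on stands a reaction energy of -4.1 kcal/mol in electronic energy between the separate, relaxed molecules of the two sides at PBE0-D3(BJ)/def2-TZVP//B3LYP-D3(BJ)/def2-SVP in the gas phase. The series ends with a reaction energy of -2.9 kcal/mol in electronic energy between the separate, relaxed molecules of the two sides at ωB97X-D/6-311+G(d,p)//B3LYP-D3(BJ)/def2-SVP in the gas phase.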